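Let us put the drawing on the board: `c1cncc([C:3]#[N+:7][N-:5][C:6]2=[C:4]([CH3:2])CCC2)c1>>c1cncc(/[CH:3]=[N:7]/[N:5]=[C:6]2/CCC[C:4]2=[CH2:2])c1`. On the left, C3 carries the pyridine ring and is triple-bonded to N7. N7 bears the formal plus charge, its neighbour N5 bears the formal minus charge, and N5 is joined to C6. C6 is a ring carbon, double-bonded to C4, and C4 carries the methyl carbon C2, which holds H2. The carbocycle in this drawing has five ring atoms. Counting along the chain from C2, we pass C4, C6, N5 and N7 and arrive at C3.

As drawn, from left to right, this step is a [1,6] shift of hydrogen from a methyl group, cis to the dipole on the far carbon of the vinyl group, to the nitrile carbon of an N-vinyl nitrile imine, giving an azine. This shift is one of two rival steps of this nitrile imine, and this calculation does not show it to beat the other, ring closure to a 4H-pyrazole.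

Now we read the bonds off the two sides. H2-C3 forms and H2-C2 breaks. C2-C4 rises to a double bond, C6-N5 rises to a double bond, and C4-C6 drops to a single bond. N7-C3 is drawn triple on the left and double on the right. On the right, C3 carries the former H2 beside the pyridine ring, C2 is a methylene end on C4, and we see no formal charge left on N7 or N5. The pyridine ring and the carbocycle stand on both sides of the drawing, and C6 and C4 stay in the carbocycle.

What we want from the calculation is how the energy and these bonds run between the two drawings. For the energies, the level is B3LYP-D3(BJ)/def2-SVP in the gas phase, the energies are given in electronic energy and a barrier is counted from the minimum at the reactant end of the path, unless something else is named. For the bonds, bond orders are Wiberg bond orders in the IAO basis.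

We keep our eyes on H2 and its two carbons, C2 and C3: at 6% of the stretch of the path in which the bonds change, the electronic energy at B3LYP-D3(BJ)/def2-SVP in the gas phase is 12.3 kcal/mol above the minimum at the reactant end of the path, with H2-C3 at 1.96 Å (bond order 0.06), H2-C2 at 1.11 Å (0.89).

Where does the transition state lie on this stretch? The transition state lies at 49% of the stretch of the path in which the bonds change. How high does it stand above the reactant? The climb comes out as a barrier of 22.7 kcal/mol at B3LYP-D3(BJ)/def2-SVP in the gas phase, in electronic energy, above the minimum at the reactant end of the path. Beside that stands a barrier of 23.1 kcal/mol at ωB97M-V/def2-TZVP//B3LYP-D3(BJ)/def2-SVP in the gas phase, in electronic energy, above the minimum at the reactant end of the path.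

How much of the change in H2-C2 and H2-C3 has been made at that transition state? The two forming and breaking bonds have made 47% of their change in bond order at the transition state, on average: by that measure (under 40% early, over 60% late) it is central; where it lies on the way, in per cent of the stretch, is another measure. The path has a single stage.

We look once more at H2 with C3 and C2: at 73% of the stretch of the path in which the bonds change, the electronic energy at B3LYP-D3(BJ)/def2-SVP in the gas phase is 13.1 kcal/mol above the minimum at the reactant end of the path, with H2-C3 at 1.12 Å (bond order 0.80), H2-C2 at 1.76 Å (0.11). The point at 73% of that stretch is not the path's end: its energy stands 37.2 kcal/mol above the minimum at the product end of the path. The calculation gives a -24.1 kcal/mol reaction energy at B3LYP-D3(BJ)/def2-SVP in the gas phase, in electronic energy, between the minima at the two ends of the path. With the geometries unchanged, a better level, ωB97M-V/def2-TZVP, gives this step a reaction energy of -31.6 kcal/mol.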